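Around the reacting atoms of `C[C:9](C)=[N+:4](C1CC1)[B-:2](F)(F)[CH2:3][CH:1]=[CH2:8]>>C[C:9](C)([CH2:8][CH:1]=[CH2:3])[N:4](C1CC1)[B:2](F)F`, two methyl groups sit on C9, and a cyclopropyl group sits on N4, the atom next to it.

As drawn, from left to right, this step is a transfer of the allyl group from boron to the imine carbon within the adduct of an allylborane with an imine, over a ring of six, giving an aminoborane.

The reactant carries a positive formal charge on N4 and a negative one on B2, and these two atoms are bonded to each other. Besides N4, B2 holds two fluorines and the allyl group, bound through its methylene end C3; C1 is the middle carbon of that group, and C8 is its other methylene end, joined to C1 by a double bond. C9 is joined to N4 by a double bond. In the step, C3-B2 breaks and C8-C9 forms, so the allyl group becomes attached through the opposite end. C1-C3 rises to a double bond, while C8-C1 and N4-C9 each drop to a single bond. The product has no formal charges; B2 there is bonded to two fluorines and N4 alone, and C3 is the terminal methylene of the allyl group.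

The structures are the gas-phase ones throughout, and a solvent model is laid on them in single-point calculations; as its zero a barrier has the reactant at its lowest located minimum; all barriers rest on electronic energies from B3LYP-D3(BJ)/def2-SVP. From the gas phase to a conductor-like polarizable continuum model of acetonitrile this step's barrier goes from 10.0 kcal/mol to 13.0 kcal/mol: the change of medium shifts the barrier by +3.0 kcal/mol. Across the 81 steps counted in this class, the median shift of the barrier is +2.1 kcal/mol; eight of ten lie between +0.9 kcal/mol and +3.2 kcal/mol; this step is one of the counted; it lies within that span. If a further step of this class is in question, the barrier in the conductor-like model of acetonitrile is estimated as the one in the gas phase plus 2.1 kcal/mol; the margin on that is 1.2 kcal/mol, the span's greatest distance from the median; the margin speaks of the shift alone and leaves open whether the continuum model is right; with 1.2 kcal/mol of margin on 2.1 kcal/mol, eight cases of ten share the sign of the shift, while its size runs from +0.9 kcal/mol to +3.2 kcal/mol. Taking this step as the case, 10.0 kcal/mol plus 2.1 kcal/mol is 12.1 kcal/mol, and the calculation in the conductor-like model of acetonitrile has 13.0 kcal/mol, a distance of 0.9 kcal/mol, inside the margin; had nothing been added, 3.0 kcal/mol would lie between the two.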